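Look at the first structure as drawn, `C=C(C)NC(N)(N)N`, and then at the drawing with labels on the atoms that will matter, `C[C:8](=[CH2:4])[NH:2][C:3](N)(N)[NH2:1]`. What do you see? Take C8: it carries a methyl group, a double bond to the methylene carbon C4, and a single bond to the nitrogen N2. N2 has one hydrogen, and its third bond is to C3. C3 is a carbon with four nitrogens on it: N2, two amino groups without labels, and N1. N1 is an amino nitrogen too, and we will call one of its two hydrogens H1.

What does the opening step change? In step 1 C4-H1 forms and H1-N1 and N2-C3 break. Name the atoms that these three bonds touch, and add C8, which ties C4 to N2: you get C4, H1, N1, C3, N2 and C8. At the saddle point the reacting atoms form a ring of six atoms. Three bonds of that ring are spoken for; what of the three between them? You can read it off the valences. C3-N1 rises to a double bond, C8-N2 rises to a double bond, and C4-C8 drops to a single bond.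

What molecule does that give? Two of them. The product side is `N=C(N)N`, with labels `N[C:3](N)=[NH:1]`, and `CC(C)=N`, with labels `C[C:8]([CH3:4])=[NH:2]`. Read each in turn. In the one, C3 holds its two amino groups and a double bond to N1, which has a single hydrogen left. In its partner, C4 is a methyl carbon with the former H1 among its three hydrogens, and C8 bears two methyl groups and a double bond to N2.

How high is the saddle point between these two sides? The conventions come before any number. All energies here are electronic energies, without zero-point or thermal corrections, at B3LYP-D3/TZVP in the gas phase; a barrier counts from the side before its step, each molecule optimised on its own. Bond orders and charges are ours, at B3LYP-D3(BJ)/def2-SVP on the RGD1 data set's geometries; the energies, at B3LYP-D3/TZVP, are the set's own; it tied each saddle point to its reaction by a trained classifier and reports no path followed from any of them at a DFT level. For this hydrogen transfer the calculation finds a barrier of 27.4 kcal/mol for step 1.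

How far has each bond come in that one picture? A word on terms: by bond order is meant the Wiberg bond order in the IAO basis, by charge the IAO charge, at B3LYP-D3(BJ)/def2-SVP on the data set's geometries. The geometry has lengths of 1.85 Å for C4-H1 and 1.08 Å for H1-N1 and 2.51 Å for N2-C3 at the saddle point of step 1. The two breaking bonds show a bond order of 0.72 for H1-N1 and a bond order of 0.13 for N2-C3, and the forming bond shows a bond order of 0.16 for C4-H1. For the three bonds whose order changes you find a bond order of 1.34 for C3-N1, a bond order of 1.50 for C8-N2 and a bond order of 1.43 for C4-C8.

And the product side? It comes with a reaction energy of -2.5 kcal/mol for step 1. You are now at the two molecules and can look both ways. From the products of step 1 the way back is lower than the way on: 29.8 kcal/mol back over step 1's saddle point, 45.6 kcal/mol on over step 2's.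

A word on the labels is due before the two molecules are put to a new use. Labels run through the whole chain; which of several like atoms carries a label into the next step is our convention and no finding.

Set `[NH:1]=[C:3](N)N` and `C[C:8]([CH3:4])=[NH:2]` side by side. Each has one carbon-nitrogen double bond, and each of the four atoms in those double bonds has a label. What does the second step change? In step 2 C8-N1 and N2-C3 form. You can again read the remainder off the valences. C8-N2 drops to a single bond, and C3-N1 drops to a single bond. At the saddle point the reacting atoms form a ring of four atoms.

What does that give? The product is `CC1(C)NC(N)(N)N1`, one molecule with a ring of four atoms. With labels it is `C[C:8]1([CH3:4])[NH:1][C:3](N)(N)[NH:2]1`. Go round the ring and you meet C8, N1, C3 and N2, carbon and nitrogen in alternation, with two methyl groups on C8 and two amino groups on C3. Each ring nitrogen has one hydrogen.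

How high is this ring closure? Computed for it is a barrier of 45.6 kcal/mol for step 2. The other direction has a reverse barrier of 33.0 kcal/mol for step 2. The closure comes with a reaction energy of 12.6 kcal/mol for step 2.

Which of the two new bonds has come further at the saddle point? The optimised structure has lengths of 1.67 Å for C8-N1 and 2.29 Å for N2-C3 at the saddle point of step 2. The new bonds show a bond order of 0.68 for C8-N1 and a bond order of 0.19 for N2-C3. The two carbon-nitrogen bonds whose order changes show a bond order of 1.20 for C8-N2 and a bond order of 1.18 for C3-N1.

From the first structure to the last, by the labels: C4-H1 and C8-N1 are there at the end and were not at the start; H1-N1 was there at the start and is not at the end; N2-C3 breaks and forms again on the way.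

The final side is reached, and you can lay the energies of this road out as a whole. What may you read into them? The numbers do not say that a molecule would take this road: the data set holds each step as an entry of its own, and the joining is ours: one entry's product side is the next entry's reactant side, and its energies in the two entries agree within 0.05 kcal/mol.

How is a height on this chain made? The products of step 1 lie 2.5 kcal/mol below the starting molecule; step 2's barrier is 45.6 kcal/mol; so its saddle point lies 43.1 kcal/mol above the starting molecule. Which point stands on top? The highest point of this chain is the saddle point of step 2, 43.1 kcal/mol above the starting molecule. Where does the road stop? This chain ends 10.1 kcal/mol above the starting molecule. On the two barriers side by side: step 2 has the largest barrier, 45.6 kcal/mol, which is also the largest rise to any later saddle point: judged by electronic energy, it is the slowest step of this chain.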